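Bonds to make, read off `c1cc(ccc1CNC(=O)N1S(=O)(c2ccccc2C1=O)=O)[C:6]#[CH:2].O(c1ccc([N:5]=[N+:9]=[N-:8])cc1)C>>c1cc(ccc1-[n:5]1[n:9][n:8][c:6]([cH:2]1)-c1ccc(CNC(=O)N2C(=O)c3ccccc3S2(=O)=O)cc1)OC`: C2-N5 and C6-N8. No bond is drawn as breaking.

Now the atoms around them. C2 is the terminal alkyne carbon and carries only its hydrogen. C6 is the inner alkyne carbon, bonded to a benzene ring. Para to the alkyne on that ring sits a methylene, joined to a nitrogen with one hydrogen, then a carbonyl, then the nitrogen of a fused ring; that ring nitrogen is also bonded to a ring carbonyl and a sulfonyl group. In the anisyl azide, N5 is the nitrogen bonded to the aryl ring, with a methoxy group para to it. N9 is the central nitrogen, formally positive, and N8 the terminal one, formally negative.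

Read left to right, the step is a cycloaddition of an azide to a terminal alkyne that gives the 1,4-triazole.

The product holds a five-membered ring. Its atoms run N5, C2, C6, N8, N9 and back to N5. C2 keeps its hydrogen, C6 its aryl ring and N5 its anisyl ring. C2-C6 is a triple bond in the substrate and a ring bond in the product. N5-N9 and N9-N8 are double bonds in the anisyl azide and ring bonds in the product.

Open questions. At the transition state, how long are C2-N5 and C6-N8, and which is the shorter? How much bond order sits in each? How much do the triple bond and the azide links keep? How high does the barrier lie, and where does the step come out? The neural network potential OrbMol v2 produced the energies and coordinates. The potential imitates ωB97M-V/def2-TZVPD. A small network taught on like steps at the potential's target DFT level corrected geometries and energies alike.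

On lengths, C6-N8 at the saddle point, 2.20 Å, is longer than C2-N5, 2.11 Å. In the product these bonds show a C2-N5 length of 1.35 Å at the path's end and C6-N8 measuring 1.36 Å at the end of the path.

For what comes next, GFN2-xTB gave the Wiberg bond orders and the charges. The new bonds carry a bond order of 0.25 for C2-N5 at the transition state and a bond order of 0.24 for C6-N8. The bonds of the alkyne and the azide show a bond order of 2.54 for C2-C6, a bond order of 1.43 for N5-N9 and a bond order of 2.10 for N9-N8.

Now the energies. For these, the measure is gas-phase electronic energy, from the partners' complex.

How high is the step? In the calculation it has a barrier that comes to 24.4 kcal/mol. And the product side? The step comes with a -68.4 kcal/mol reaction energy between the minima at either end. Just one starting arrangement and conformer of the partners was followed.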